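`N#CC[C:6](=[O:5])[SiH3:9]`

Bonds to make and break, read off the drawn reaction: Si9-O5 has to be made and Si9-C6 has to be broken, in `N#CC[C:6](=[O:5])[SiH3:9]>>N#CC[C:6][O:5][SiH3:9]`. As drawn, from left to right, this step is a 1,2-shift of silicon from carbon to oxygen in an acylsilane.

Start with the reactant, `N#CC[C:6](=[O:5])[SiH3:9]`. It has six heavy atoms and holds no ring. The chain of three carbons runs from the cyano group through one methylene carbon to C6, the carbonyl carbon. C6 has three neighbours: that methylene carbon, O5 by a double bond, and Si9 by a single bond. It carries no hydrogen. O5 is terminal, bonded to C6 alone. Si9 has four bonds: one to C6 and three to hydrogen. Nothing in the molecule carries a formal charge.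

Three of the drawn bonds change, all among C6, O5 and Si9. Si9-C6 breaks. Si9-O5 forms. C6-O5 drops to a single bond. The three hydrogens stay on Si9 throughout, and the cyano group and the methylene carbon keep the bonds they have, with the methylene carbon still joined to C6. The atom count is the same on both sides: nothing leaves and nothing joins, so this is one molecule rearranging, with no partner.

The product is `N#CC[C:6][O:5][SiH3:9]`. Its new link runs between oxygen and silicon: O5 now bears C6 and Si9, and Si9 bears O5 and its three hydrogens. C6 now bears two atoms, the methylene carbon and O5, and is drawn as a divalent carbon.

The geometries come from B3LYP-D3(BJ)/def2-SVP; the barriers, electronic energies in the gas phase, count from the reactant at its lowest located minimum. 39.0 kcal/mol at B3LYP-D3(BJ)/def2-SVP, 35.9 kcal/mol at B3LYP-D3(BJ)/def2-TZVP: this step's barrier moves by -3.1 kcal/mol between the two. In its class, 81 steps computed alike, the same change comes to -3.6 kcal/mol in the median and to between -4.1 kcal/mol and -3.2 kcal/mol in eight of ten: this step lies over the upper end of that span. What to allow for on a next step of this class computed alike: 0.5 kcal/mol around the barrier at B3LYP-D3(BJ)/def2-SVP with the class's median added, as in eight of ten or more of these steps. This step's own sum, 35.4 kcal/mol, misses its barrier at B3LYP-D3(BJ)/def2-TZVP by 0.5 kcal/mol: within the allowance; the allowance is the longer of the span's two sides, so a step beyond the span's nearer end can still lie within the allowance; with nothing added the two barriers lie 3.1 kcal/mol apart; this step is itself among the 81 steps counted.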